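The two partners are `C/[N:2]=[N:1]/C` and `O=[N:7][OH:4]`. In the first, N1 and N2 are joined by a double bond, and each of them carries one methyl group. In the second, N7 sits between a terminal oxygen, to which it is doubly bonded, and the hydroxyl oxygen O4, which keeps its hydrogen throughout. The product is `C[N:2]([N:7]=O)[N:1](C)[OH:4]`.

Which bonds must change? N2-N7 forms and N1-O4 forms, while O4-N7 breaks. N1-N2 drops to a single bond. The nitroso group ends up on N2 and the hydroxyl group on N1, and the reacting atoms N1, N2, N7 and O4 make a ring of four atoms at the transition state.

What would one expect from the drawings alone? The forecaster reasoned that N7 should be the electrophilic end of its molecule, because it bears a terminal oxygen and a departing hydroxyl group. It reasoned that a lone pair on N2 would reach for N7 as the opening event, and that this would weaken O4-N7. The hydroxyl oxygen was expected to swing over to N1 only once loosened. The forecaster thought an opening attack of O4 on N1 unlikely, since N1 should offer no vacancy until the double bond is engaged. On the sequence, it therefore expected N2-N7 to change before N1-O4, and it expected a path in two stages. The forecaster judged that the barrier should be raised by the loss of the double bond and by poor overlap in the small ring. It assumed a step with little energy change overall, so that the transition state should be central.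

Before the path is followed, two conventions are needed. For the energies, energies are given in electronic energy at B3LYP-D3(BJ)/def2-SVP in the gas phase, unless something else is named, and a barrier is counted from the complex of the two partners. For the bonds, the charges are IAO charges and the bond orders are of Wiberg's kind, in the IAO basis.

Where do the four ring atoms stand at the top of the path? In the calculation, 61% into the stretch of the path in which the bonds change, the electronic energy at B3LYP-D3(BJ)/def2-SVP in the gas phase stands at 55.1 kcal/mol above the complex of the two partners; N2-N7 is 1.90 Å long (bond order 0.50), N1-O4 is 1.98 Å long (0.39), O4-N7 is 2.15 Å long (0.36).

How high is that top as a barrier? The path's own level gives a barrier in electronic energy above the complex of the two partners at B3LYP-D3(BJ)/def2-SVP in the gas phase that comes to 55.1 kcal/mol. A single-point energy on the same geometry yields a barrier in electronic energy above the complex of the two partners at ωB97M-V/def2-TZVP//B3LYP-D3(BJ)/def2-SVP in the gas phase that comes to 63.7 kcal/mol. Regarding the height, the blind forecast of 36.0 kcal/mol for the barrier in electronic energy above the complex of the two partners at B3LYP-D3(BJ)/def2-SVP in the gas phase came out 19.1 kcal/mol too low.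

Where does this point lie between the two ends? The blind forecast that the transition state would be central holds: judged by how far the bond changes have come, the transition state is central.

Do the bonds change one after the other? For the breaking bond and the new bond between the two nitrogen atoms, along the path N2-N7 lags behind O4-N7. The forecaster's guess that N2-N7 bonding would be the opening event does not hold. Turning to the two new bonds: the blind forecast that N2-N7 would change before N1-O4 along the path has the numbers leaning in its favour: they put N2-N7 ahead at the transition state, though not by enough on every measure for a firm call.

How many stages does the path have? On its shape, the forecast that the path would run in two stages does not hold: the path runs in one stage.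

What remains to look at is the product end, where the nitroso group and the hydroxyl group sit on neighbouring nitrogen atoms: 99% into the stretch of the path in which the bonds change, the electronic energy at B3LYP-D3(BJ)/def2-SVP in the gas phase stands at 31.0 kcal/mol above the complex of the two partners; N2-N7 is 1.42 Å long (bond order 1.09), N1-O4 is 1.47 Å long (0.93), O4-N7 is 2.39 Å long (0.02). At this level, counted from the complex, the product end lies higher than the forecaster's guess of little energy change would put it.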